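`C/[N:1]=[N+:5](\C)[N-:8]C(=O)C(F)(F)F.N#CC[CH:2]=[CH2:3]>>C[N:1]1[N:5](C)[N:8](C(=O)C(F)(F)F)[C@@H:2](CC#N)[CH2:3]1`

`C/[N:1]=[N+:5](\C)[N-:8]C(=O)C(F)(F)F.C1CC1[CH:2]=[CH2:3]>>C[N:1]1[N:5](C)[N:8](C(=O)C(F)(F)F)[C@H:2](C2CC2)[CH2:3]1`

Taken from left to right as drawn, the one reaction is a 1,3-dipolar cycloaddition of an azimine to an alkene and so is the other.

One group is all that separates the two drawings: the cyanomethyl member has a cyanomethyl group on C2 of its alkene, and the cyclopropyl member has a cyclopropyl group on that carbon. Each left-hand side holds two separate molecules. One of them is common to both reactions: an azimine built on the nitrogen chain N1, N5, N8. N1 carries a methyl group and is double-bonded to N5. N5 carries a methyl group and a formal positive charge. N8 carries a trifluoroacetyl group and a formal negative charge. The second molecule is the alkene, with C2 double-bonded to its end carbon C3.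

Each right-hand side holds one molecule, with a ring of five atoms: N1, N5, N8, C2 and C3. The new bonds are N1-C3 and N8-C2. N1-N5 drops to a single bond, and C3-C2 drops to a single bond. The formal charges on N5 and N8 are gone, and no pair of atoms loses its bond altogether.

The changed group sits directly on C2, an atom whose bonds change. On the left-hand side C2 is an alkene carbon, and on the right-hand side it is the ring carbon bonded to N8 and C3. In the cyanomethyl member a methylene carbon joins the cyano group to C2, which puts the cyano group one carbon away from C2. In the cyclopropyl member a carbon of the three-membered ring is bonded to C2 itself.

The level B3LYP-D3(BJ)/def2-SVP and the gas phase are common to the four reaction energies; two reaction energies within 1.0 kcal/mol of each other are too close to call; otherwise the more negative one is named as the lower; the structures of reactants and products were optimised once, at B3LYP-D3(BJ)/def2-SVP, and their harmonic frequencies come from that level too; right-hand side less left-hand side, taken between the separate, relaxed molecules of the two sides: that is either member's reaction energy; in the free energies the temperature is 298.15 K and each molecule is an ideal gas at 1 atm; where two molecules become one, the free motion of two is traded for vibration in one, and the entropy so lost puts the reaction energy in free energy above the electronic one.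

Taken in electronic energy, the reaction energy is -47.3 kcal/mol in the cyanomethyl member's case and -45.8 kcal/mol in the cyclopropyl member's; the two differ by 1.5 kcal/mol, with the cyanomethyl member the lower.

In free energy the cyanomethyl member shows a reaction energy of -27.5 kcal/mol, the cyclopropyl member one of -26.0 kcal/mol: the cyanomethyl member is lower in reaction energy by 1.5 kcal/mol.

The difference, the cyclopropyl member's reaction energy less the cyanomethyl member's, is itself a reaction energy: that of a formal exchange, the cyclopropyl member's reaction run forwards and the cyanomethyl member's run backwards.

The step from electronic energy to free energy changes the reaction energy of the cyanomethyl member by +19.8 kcal/mol and that of the cyclopropyl member by +19.8 kcal/mol; the difference is +1.5 kcal/mol both times: unchanged to the tenth.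

From 214 reactions of this class 289 pairs were formed and counted: the median sizes are 19.2 kcal/mol for the shift of a reaction energy and 0.6 kcal/mol for the change of a difference; in eight pairs out of ten the change stays at 1.0 kcal/mol or less; ranking is possible in electronic energy for 224 pairs: in free energy the ranking comes out the same in 208, opposite in none, too close to call in 16; this pair is part of that count.

On a further pair from this class, carry the difference in electronic energy over unchanged; eight times out of ten the difference in free energy lies within 1.0 kcal/mol of that; in 208 of the 224 ranked pairs the lower member stays the same; for a single reaction energy the median shift is 19.2 kcal/mol, two times the difference's 0.6 kcal/mol or more; whether the harmonic treatment is right in itself, these counts do not say.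

In this pair the difference is the same to the tenth at both settings, within the rule's 1.0 kcal/mol; the ranking is the same both times: the cyanomethyl member lies lower in electronic energy and in free energy.

How often such an estimate holds was counted on some computed cases of the class; for further cases it may hold less often.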